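`O=[N+]([O-])c1ccc(-[n:1]2[c:4](=O)[o:9][c:6](-c3ccccc3)[n:3]2)cc1`

I start with the drawing. The ring has five atoms: N1, C4, O9, C6 and N3. N1 carries a para-nitrophenyl group. C6 carries a phenyl group. C4 carries the carbonyl oxygen. The step as drawn is `O=[N+]([O-])c1ccc(-[n:1]2[c:4](=O)[o:9][c:6](-c3ccccc3)[n:3]2)cc1>>O=[C:4]=[O:9].O=[N+]([O-])c1ccc([N-:1][N+:3]#[C:6]c2ccccc2)cc1`. The step drawn here, read from left to right, is a loss of carbon dioxide from a 1,3,4-oxadiazol-2(3H)-one to a nitrile imine. I read off what must go: C6-O9 breaks and N1-C4 breaks. C4 and O9 leave in carbon dioxide, and N1, N3 and C6 stay as a chain.

How hard should that be? The forecaster reasoned that the negative charge on N1 would spread into the nitrophenyl ring. It thought that this would lower the energy of the product fragment. The forecaster expected the aryl group on N1 to lower the barrier slightly. It reasoned that carbon dioxide would be a stable fragment to leave, but that destroying the ring would cost a good deal. The forecaster expected the electronic reaction energy to be clearly uphill. It thought that the transition state would have to stretch two strong bonds while the new bonds were only partly formed.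

Now I need numbers. Energies are given in electronic energy at ωB97M-V/def2-TZVP//B3LYP-D3(BJ)/def2-SVP in the gas phase, unless something else is named, and a barrier is counted from the reactant at its lowest located minimum. For the bare saddle point, the calculation gives a barrier of 58.8 kcal/mol in electronic energy above the reactant at its lowest located minimum at ωB97M-V/def2-TZVP//B3LYP-D3(BJ)/def2-SVP in the gas phase. The blind forecast of 37.0 kcal/mol for the barrier in electronic energy above the reactant at its lowest located minimum at ωB97M-V/def2-TZVP//B3LYP-D3(BJ)/def2-SVP in the gas phase came out 21.8 kcal/mol too low.

I move to the next kind of energy. Zero-point energy comes in, and I write down a barrier of 55.5 kcal/mol in electronic energy with zero-point energy above the reactant at its lowest located minimum at ωB97M-V/def2-TZVP//B3LYP-D3(BJ)/def2-SVP in the gas phase. For enthalpy I take a barrier of 56.3 kcal/mol in enthalpy above the reactant at its lowest located minimum at ωB97M-V/def2-TZVP//B3LYP-D3(BJ)/def2-SVP in the gas phase. Free energy comes next, with a barrier of 53.9 kcal/mol in free energy (harmonic, 1 atm) above the reactant at its lowest located minimum at ωB97M-V/def2-TZVP//B3LYP-D3(BJ)/def2-SVP in the gas phase. Going from electronic energy to free energy (harmonic, 1 atm) at B3LYP-D3(BJ)/def2-SVP in the gas phase lowers the barrier, counted from the reactant at its lowest located minimum, by 4.9 kcal/mol.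

The treatment of low modes after Grimme places each vibration's entropy between that of a harmonic oscillator and that of a free rotor, closer to the rotor the softer the vibration, while zero-point energy and enthalpy stay harmonic. With that treatment I get a barrier of 54.5 kcal/mol in free energy (low modes after Grimme, 1 atm) above the reactant at its lowest located minimum at ωB97M-V/def2-TZVP//B3LYP-D3(BJ)/def2-SVP in the gas phase. The standard state is the last thing to change. I note a barrier of 53.9 kcal/mol in free energy (harmonic, 1 M) above the reactant at its lowest located minimum at ωB97M-V/def2-TZVP//B3LYP-D3(BJ)/def2-SVP in the gas phase. Beside it I set a barrier of 54.5 kcal/mol in free energy (low modes after Grimme, 1 M) above the reactant at its lowest located minimum at ωB97M-V/def2-TZVP//B3LYP-D3(BJ)/def2-SVP in the gas phase.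

From where do I count? One molecule stands on the left, and the minimum at the reactant end of the path is a starting point of its own. From there, the calculation yields a barrier of 58.8 kcal/mol in electronic energy above the minimum at the reactant end of the path at ωB97M-V/def2-TZVP//B3LYP-D3(BJ)/def2-SVP in the gas phase.

Now I go to where the step leads. I find a reaction energy of 41.0 kcal/mol in electronic energy between the minima at the two ends of the path at ωB97M-V/def2-TZVP//B3LYP-D3(BJ)/def2-SVP in the gas phase. I also note a reaction energy of 34.3 kcal/mol in electronic energy between the minima at the two ends of the path at B3LYP-D3(BJ)/def2-SVP in the gas phase. I finish with a reaction energy of 46.0 kcal/mol in electronic energy between the separate, relaxed molecules of the two sides at ωB97M-V/def2-TZVP//B3LYP-D3(BJ)/def2-SVP in the gas phase. The blind forecast of 20.0 kcal/mol for the reaction energy in electronic energy between the separate, relaxed molecules of the two sides at ωB97M-V/def2-TZVP//B3LYP-D3(BJ)/def2-SVP in the gas phase came out 26.0 kcal/mol too low.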